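`N#C/[CH:9]=[CH:2]/[CH:7]=[CH2:3].C[N:6]=[O:1]`

Six atoms make up the ring in which the bonds change: C9, C2, C7 and C3 from the diene chain, N6 and O1 from the nitroso partner. The approach taken is endo. The whole reaction as drawn, for my own reference: `N#C/[CH:9]=[CH:2]/[CH:7]=[CH2:3].C[N:6]=[O:1]>>C[N:6]1[C@H:9](C#N)[CH:2]=[CH:7][CH2:3][O:1]1`.

The diene is `[CH2:3]=[CH:7]/[CH:2]=[CH:9]/C#N`, an open chain of four carbons running C9, C2, C7, C3, with a double bond at each end of the run and a single bond in the middle. The cyano group sits on C9, which also keeps one hydrogen. C2 and C7 carry one hydrogen each and no other group. C3 is a bare methylene end.

The partner is `C[N:6]=[O:1]`, nitrosomethane: N6 is double-bonded to O1 and carries the methyl group, and O1 is terminal, with nothing else on it.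

Now the changes. C9-N6 forms, joining the cyano-bearing carbon to the nitrogen. C3-O1 forms at the other end of the chain, joining the methylene carbon to the oxygen. C9-C2 drops to a single bond, and so does C7-C3. C2-C7 rises to a double bond. N6-O1 drops to a single bond, and the two heteroatoms stay joined. All of this belongs to one reaction step, and no bond is drawn as breaking outright.

The product is `C[N:6]1[O:1][CH2:3][CH:7]=[CH:2][C@H:9]1C#N`, a six-membered ring with one nitrogen, one oxygen and four carbons. Going round it: N6, C9, C2, C7, C3, O1, and back to N6. The cyano group stays on C9, now a ring carbon bonded to N6 and a stereocentre as drawn. The methyl group stays on N6, whose ring neighbours are C9 and O1. C3 is a ring methylene between C7 and O1. The ring double bond between C2 and C7 carries only hydrogens.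

This reaction's class has a card, which rests on 34 reactions of our own computing; each is, as drawn, a hetero-Diels-Alder reaction of a diene with a heterodienophile, and has a path that joins its two ends; all of them are computed here along the path that takes the endo approach, form pairings other than those of a cyclopentadiene, a furan, butadiene, a 1-substituted open-chain diene or a 2-substituted open-chain diene with an aliphatic aldehyde, and have 7 to 9 non-hydrogen atoms in all. Energies are electronic energies at ωB97M-V/def2-TZVP//B3LYP-D3(BJ)/def2-SVP in the gas phase; a barrier counts from the separated molecules. The card's median barrier is 13.6 kcal/mol, and eight of ten of its barriers lie between 11.8 kcal/mol and 19.4 kcal/mol. With each member left out in turn, the median of the others misses its barrier by 2.8 kcal/mol on the mean and comes within two kcal/mol for 59% of them. Made without this reaction, the estimate is 13.5 kcal/mol. Computed for this reaction itself, the barrier is 16.6 kcal/mol. Against the card's middle eight tenths this barrier lies inside the span. The estimate is 3.1 kcal/mol too low; this miss is about as large as the card's mean error, 2.8 kcal/mol. At the saddle point, C9-N6 measures 1.66 Å to 1.97 Å in eight of ten of the card's reactions, 1.93 Å by the card's estimate and 1.85 Å in the calculation; C3-O1 measures 2.06 Å to 2.64 Å in eight of ten of the card's reactions, 2.57 Å by the card's estimate and 2.49 Å in the calculation. The saddle point is early, judged by how far the bond changes have come.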